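`[CH2:2]=[N+:4]=[N-:3].CS(=O)(=O)[C:8]#[N:9]>>CS(=O)(=O)[C:8]1=[N:9][N:3]=[N:4][CH2:2]1`

`COC(=O)[CH:2]=[N+:4]=[N-:3].CS(=O)(=O)[C:8]#[N:9]>>COC(=O)[C@H:2]1[N:4]=[N:3][N:9]=[C:8]1S(C)(=O)=O`

Taken from left to right as drawn, each of the two reactions is a 1,3-dipolar cycloaddition of a diazo compound to a cyano group.

Same in both the hydrogen member and the methoxycarbonyl member: the cyano compound, with a methylsulfonyl group on C8 of the cyano group, and the diazo unit of C2, N4 and N3, with N4 in the middle, formally positive, and N3 at the end, formally negative. Left-hand side of each: two separate molecules, the diazo compound and the cyano compound. Right-hand side of each: one molecule, a five-membered ring of C2, N4, N3, N9 and C8, with no formal charges. New on the right: two bonds, C2-C8 and N3-N9. The triple bond C8-N9 is gone; on the right, C8-N9 is a double bond. The double bond C2-N4 is gone as well; on the right, C2-N4 is a single bond. The one changed group is on C2. In the hydrogen member, C2 carries two hydrogens on both sides. In the methoxycarbonyl member, C2 carries the methoxycarbonyl group in place of one of those hydrogens. The group stands directly on C2, an atom whose bonds change, on the left-hand side and on the right-hand side, where C2 is the ring carbon between N4 and C8.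

Neither the level nor the medium changes: each number is a reaction energy at B3LYP-D3(BJ)/def2-SVP in the gas phase; right-hand side less left-hand side, taken between the separate, relaxed molecules of the two sides: that is either member's reaction energy; lower means more negative or less positive, and a lower member is named only where the two differ by more than 1.0 kcal/mol; the structures of reactants and products were optimised once, at B3LYP-D3(BJ)/def2-SVP, and their harmonic frequencies come from that level too; each free energy is that of ideal gases at 1 atm and 298.15 K; two molecules end as one in both reactions: translation and rotation are given up for vibration, a loss of entropy that the free energy counts and the electronic energy does not.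

For the reaction energy in electronic energy the calculation returns -23.2 kcal/mol for the hydrogen member and -14.3 kcal/mol for the methoxycarbonyl member, so that the hydrogen member lies 8.9 kcal/mol lower.

The hydrogen member has a reaction energy of -6.9 kcal/mol in free energy, the methoxycarbonyl member one of 2.4 kcal/mol, so that the hydrogen member lies 9.3 kcal/mol lower.

The difference, the methoxycarbonyl member's reaction energy less the hydrogen member's, is what a formal exchange would cost or give: the methoxycarbonyl member's reaction forwards together with the hydrogen member's backwards.

The shifts from electronic energy to free energy are +16.3 kcal/mol (the hydrogen member) and +16.7 kcal/mol (the methoxycarbonyl member); that takes the difference from +8.9 kcal/mol to +9.3 kcal/mol: a change of 0.4 kcal/mol.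

For this class the count runs over 50 pairs, which draw on 40 reactions: the median sizes are 17.0 kcal/mol for the shift of a reaction energy and 0.5 kcal/mol for the change of a difference; in eight pairs out of ten the change stays at 1.3 kcal/mol or less; 41 pairs can be ranked in electronic energy, and in free energy the ranking is unchanged in 31, reversed in none and lost, as too close, in 10; this pair is one of the pairs counted for the class.

On a further pair from this class, take the difference in free energy to be its value in electronic energy: within 1.3 kcal/mol of that value eight times out of ten; the lower member stays the lower in 31 of 41 pairs that can be ranked; a difference changes by 0.5 kcal/mol in the median, a reaction energy on its own shifts by 17.0 kcal/mol: at least twice as much; what is measured is the change of the kind of energy, not the error of the harmonic treatment.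

The rule, applied to this pair, misses by 0.4 kcal/mol, within the 1.3 kcal/mol allowed; the ranking is the same both times: the hydrogen member lies lower in electronic energy and in free energy.

How often such an estimate holds was counted on some computed cases of the class; for further cases it may hold less often.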